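The reactant `C[c:3]1[n:5][nH:1][c:4](=[O:8])[nH:9]1` is a five-membered ring built from two carbons and three nitrogens. C3 carries a methyl group and is bonded to N5 and to N9. C4 carries the exocyclic oxygen O8 and is bonded to N1 and to N9. N1 and N9 each bear a hydrogen, while N5 bears none, and N5 is joined directly to N1. The carbonyl carbon thus sits between the two hydrogen-bearing nitrogens.

The products are `[O+:8]#[C-:4]` and `[H]/[N:1]=[N:5]/[C:3](C)=[N:9]/[H]`. Reading one side of `C[c:3]1[n:5][nH:1][c:4](=[O:8])[nH:9]1>>[O+:8]#[C-:4].[H]/[N:1]=[N:5]/[C:3](C)=[N:9]/[H]` against the other shows what has to happen. C4-N9 breaks and N1-C4 breaks, so C4 departs with O8 as a diatomic molecule. The four remaining ring atoms stay connected as an open chain from N1 through N5 and C3 to N9, with the methyl group still on C3 and both hydrogens still on their nitrogens. Within this chain the double bonds are redrawn. C3-N5 drops to a single bond, C3-N9 rises to a double bond, and N5-N1 rises to a double bond. At the saddle point, five of the six labelled atoms form a ring, and one changing bond, C4-O8, lies outside it.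

The saddle point and the minima on both sides of it were optimised at B3LYP-D3(BJ)/def2-SVP in the gas phase; every other level enters as a single point on those structures. Two questions are open. How high is the barrier for expelling C4 and O8 from the ring? By how much does that number differ between these levels? For everything below, energies are given in electronic energy at B3LYP-D3(BJ)/def2-SVP in the gas phase, unless something else is named, and a barrier is counted from the minimum at the reactant end of the path.

The shifts come before the barriers themselves, beginning with the level closest in name to that of the geometries. Set against B3LYP-D3(BJ)/def2-SVP, B3LYP/def2-SVP//B3LYP-D3(BJ)/def2-SVP moves the barrier, counted from the minimum at the reactant end of the path, by 0.1 kcal/mol, which counts as about the same, both in electronic energy in the gas phase. Next comes the first of the two levels with the other basis set: set against B3LYP-D3(BJ)/def2-SVP, M06-2X/def2-TZVP//B3LYP-D3(BJ)/def2-SVP raises the barrier, counted from the minimum at the reactant end of the path, by 1.5 kcal/mol, both in electronic energy in the gas phase. For the remaining level, set against B3LYP-D3(BJ)/def2-SVP, ωB97M-V/def2-TZVP//B3LYP-D3(BJ)/def2-SVP moves the barrier, counted from the minimum at the reactant end of the path, by 0.2 kcal/mol, which counts as about the same, both in electronic energy in the gas phase.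

The barriers stand in the same order of levels: keeping the structures of the saddle point and of the minima on both sides as B3LYP-D3(BJ)/def2-SVP gave them, the barrier in electronic energy above the minimum at the reactant end of the path in the gas phase is 82.4 kcal/mol at B3LYP-D3(BJ)/def2-SVP, 82.6 kcal/mol at B3LYP/def2-SVP, 83.9 kcal/mol at M06-2X/def2-TZVP and 82.3 kcal/mol at ωB97M-V/def2-TZVP.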